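`COC(=O)c1ccc([CH2:5][CH2:7][O:3][CH:1]=[O:4])cc1>>COC(=O)c1ccc([CH:5]=[CH2:7])cc1.[O:3]=[CH:1][OH:4]`

`C[Si](C)(C)C[CH2:5][CH2:7][O:3][CH:1]=[O:4]>>C[Si](C)(C)C[CH:5]=[CH2:7].[O:3]=[CH:1][OH:4]`

As drawn, from left to right, either reaction is an ester pyrolysis (syn elimination of an acid from a carboxylic or carbonic ester).

What stays the same in the 4-(methoxycarbonyl)phenyl member and the (trimethylsilyl)methyl member is the reacting core of a formate ester. The formyl carbon C1 is double-bonded to O4 and single-bonded to O3, O3 is bonded to the methylene carbon C7, and C7 is bonded to C5, which carries H5. The bond changes as drawn are also common to both reactions. H5 passes to O4, where the H5-O4 bond forms. The H5-C5 bond breaks, and the C7-O3 bond breaks. C5-C7 rises to a double bond, O3-C1 rises to a double bond, and C1-O4 drops to a single bond. At the transition state, the reacting atoms form a ring of six atoms.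

The one group that is changed stands directly on C5, a reacting atom that gives up H5. In the 4-(methoxycarbonyl)phenyl member, C5 is bonded to a benzene ring, and a methyl ester occupies the ring position para to C5. In the (trimethylsilyl)methyl member, C5 is bonded to a methylene carbon, and this carbon is bonded to a silicon atom bearing three methyl groups. Each reaction gives formic acid, with the former H5 on O4, and a terminal alkene whose double bond joins C5 and C7, with the changed group still on C5.

The kind of energy and the level stay the same throughout: electronic energy, at B3LYP-D3(BJ)/def2-SVP; no lower barrier is named where the two lie within 1.0 kcal/mol; the geometries come from the gas phase for both media; the zero of both barriers is the reactant at its lowest located minimum.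

In the gas phase, the 4-(methoxycarbonyl)phenyl member has a barrier of 45.1 kcal/mol and the (trimethylsilyl)methyl member one of 49.3 kcal/mol; the 4-(methoxycarbonyl)phenyl member's is the lower by 4.2 kcal/mol.

In a conductor-like polarizable continuum model of toluene the calculation gives 45.1 kcal/mol for the 4-(methoxycarbonyl)phenyl member and 48.6 kcal/mol for the (trimethylsilyl)methyl member; the gap is 3.5 kcal/mol, and the lower barrier is the 4-(methoxycarbonyl)phenyl member's.

With the change of medium the 4-(methoxycarbonyl)phenyl member's barrier moves by 0.0 kcal/mol and the (trimethylsilyl)methyl member's by -0.7 kcal/mol; with its sign, as the (trimethylsilyl)methyl member's barrier less the 4-(methoxycarbonyl)phenyl member's, the gap reads +4.2 kcal/mol and then +3.5 kcal/mol: a move of 0.7 kcal/mol.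

Taking the counted pairs of the class together, 195 pairs of 216 reactions, by size, the median move is 0.4 kcal/mol for a barrier and 0.4 kcal/mol for a gap, and eight gaps of ten move by 0.8 kcal/mol or less; the order that is called in the gas phase, in 136 pairs, stands in the conductor-like model of toluene in 130, is turned round in none and is too close to call in 6; this pair is one of those counted.

Turning to a further pair of the class, carry the gap over from the gas phase to the conductor-like model of toluene unchanged and allow 0.8 kcal/mol, which covers eight cases of ten; a barrier's own median move, 0.4 kcal/mol, does not exceed a gap's 0.4 kcal/mol; these numbers leave aside how near the continuum model comes to the truth.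

For this pair the gap's move is 0.7 kcal/mol: within the 0.8 kcal/mol that covers eight cases of ten; and the order stands: the lower barrier is the 4-(methoxycarbonyl)phenyl member's in the gas phase and in the conductor-like model of toluene.

How often such an estimate holds was counted on some computed cases of the class; for further cases it may hold less often.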